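The question is how high the barrier of the step `CCOC(=O)[C:3]([CH2:5][O:2][CH:4]=[CH2:7])=[CH2:6]>>CCOC(=O)[C:3](=[CH2:5])[CH2:6][CH2:7][CH:4]=[O:2]` stands, and which numbers the word barrier can mean here.

C7-C6 forms and O2-C5 breaks. In the same step, C4-O2 rises to a double bond, C5-C3 rises to a double bond, C7-C4 drops to a single bond and C3-C6 drops to a single bond. C6 and C7 are methylene ends in the reactant. In the product, C4 and O2 make up an aldehyde group, C5 is the methylene end on C3, and the ester group still stands on C3. As drawn, from left to right, this step is a Claisen-type [3,3]-sigmatropic rearrangement of an allyl vinyl or allyl aryl ether, sulfide or amine. The atoms C3, C4, C5, C6, C7 and O2 form a ring of six atoms at the transition state, and the calculation has this ring as a boat.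

How high does the saddle point lie above the reactant? What becomes of that height in each kind of energy beyond the bare electronic one? What do the treatment of low modes and the standard state do to it? And what happens to the number when the count starts from another minimum?

Unless something else is named, an energy here is an electronic energy at ωB97M-V/def2-TZVP on geometries from B3LYP-D3(BJ)/def2-SVP in the gas phase, and a barrier is counted from the reactant at its lowest located minimum. On that footing the calculation gives a barrier of 35.3 kcal/mol in electronic energy above the reactant at its lowest located minimum at ωB97M-V/def2-TZVP//B3LYP-D3(BJ)/def2-SVP in the gas phase.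

Zero-point energy is the next term to enter, and with it the saddle point stands at a barrier of 34.0 kcal/mol in electronic energy with zero-point energy above the reactant at its lowest located minimum at ωB97M-V/def2-TZVP//B3LYP-D3(BJ)/def2-SVP in the gas phase. Seen as a shift, going from electronic energy to electronic energy with zero-point energy at B3LYP-D3(BJ)/def2-SVP in the gas phase lowers the barrier, counted from the reactant at its lowest located minimum, by 1.3 kcal/mol. Enthalpy comes next, with a barrier of 33.6 kcal/mol in enthalpy above the reactant at its lowest located minimum at ωB97M-V/def2-TZVP//B3LYP-D3(BJ)/def2-SVP in the gas phase. Here too there is a shift to place: going from electronic energy to enthalpy at B3LYP-D3(BJ)/def2-SVP in the gas phase lowers the barrier, counted from the reactant at its lowest located minimum, by 1.7 kcal/mol. Free energy in the harmonic treatment brings a barrier of 34.8 kcal/mol in free energy (harmonic, 1 atm) above the reactant at its lowest located minimum at ωB97M-V/def2-TZVP//B3LYP-D3(BJ)/def2-SVP in the gas phase. For this kind of energy, going from electronic energy to free energy (harmonic, 1 atm) at B3LYP-D3(BJ)/def2-SVP in the gas phase moves the barrier, counted from the reactant at its lowest located minimum, by 0.5 kcal/mol, which counts as about the same.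

The treatment of low modes after Grimme gives each vibration an entropy between that of a harmonic oscillator and that of a free rotor, the closer to the rotor the softer the vibration, while zero-point energy and enthalpy stay harmonic. This treatment yields a barrier of 34.7 kcal/mol in free energy (low modes after Grimme, 1 atm) above the reactant at its lowest located minimum at ωB97M-V/def2-TZVP//B3LYP-D3(BJ)/def2-SVP in the gas phase. Its shift is stated in the same way: going from electronic energy to free energy (low modes after Grimme, 1 atm) at B3LYP-D3(BJ)/def2-SVP in the gas phase moves the barrier, counted from the reactant at its lowest located minimum, by 0.6 kcal/mol, which counts as about the same.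

The standard state comes last. The harmonic treatment then gives a barrier of 34.8 kcal/mol in free energy (harmonic, 1 M) above the reactant at its lowest located minimum at ωB97M-V/def2-TZVP//B3LYP-D3(BJ)/def2-SVP in the gas phase. With the low modes after Grimme, the calculation has a barrier of 34.7 kcal/mol in free energy (low modes after Grimme, 1 M) above the reactant at its lowest located minimum at ωB97M-V/def2-TZVP//B3LYP-D3(BJ)/def2-SVP in the gas phase.

Now the starting point of the count. The minimum at the reactant end of the path is a starting point of its own, and counting from it brings a barrier of 32.7 kcal/mol in electronic energy above the minimum at the reactant end of the path at ωB97M-V/def2-TZVP//B3LYP-D3(BJ)/def2-SVP in the gas phase.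

The step ends at the product `C=C(CCC=O)C(=O)OCC`. It has a reaction energy in electronic energy between the minima at the two ends of the path at ωB97M-V/def2-TZVP//B3LYP-D3(BJ)/def2-SVP in the gas phase that comes to -19.2 kcal/mol. The same path has a reaction energy in electronic energy between the minima at the two ends of the path at B3LYP-D3(BJ)/def2-SVP in the gas phase that comes to -18.9 kcal/mol.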